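`N#C[C:11]1=[CH:5][C@H:1]2[CH:9]=[CH:6][C@:4]1(c1ccccc1)[CH2:7][CH2:10]2`

A phenyl group sits on C4 and a cyano group on C11, and these two carbons are bonded to each other, in the reaction `N#C[C:11]1=[CH:5][C@H:1]2[CH:9]=[CH:6][C@:4]1(c1ccccc1)[CH2:7][CH2:10]2>>N#C[c:11]1[c:4](-c2ccccc2)[cH:6][cH:9][cH:1][cH:5]1.[CH2:10]=[CH2:7]`. The step drawn here, read from left to right, is a retro-Diels-Alder loss of an alkene from a bicyclooctadiene to an arene.

What is the molecule on the left? It is a bicyclic nitrile with C1 and C4 as its bridgeheads, and C1 carries a hydrogen. Three bridges of two carbons each link these atoms: C5 and C11, joined by a double bond; C9 and C6, joined by a double bond; and C10 and C7, joined by a single bond. C10 and C7 each carry two hydrogens.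

What stands on the right? There are two separate molecules. One is ethene, `[CH2:10]=[CH2:7]`, made of C10 and C7. The other is the arene `N#C[c:11]1[cH:5][cH:1][cH:9][cH:6][c:4]1-c1ccccc1`, whose benzene ring consists of C1, C5, C11, C4, C6 and C9, with the cyano group and the phenyl group on the neighbouring carbons C11 and C4.

Which bonds are gone, and which are new? C4-C7 breaks and C1-C10 breaks, and these two bonds are the whole link between the ethene carbons and the rest of the molecule. No pair of atoms is newly joined.

What becomes of the bonds between atoms that stay joined? C10-C7 rises to a double bond. C4-C6, C4-C11, C9-C1 and C1-C5, drawn single on the left, gain double-bond character in the benzene ring. C5-C11 and C6-C9, drawn double on the left, become bonds of that ring.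

The energies are electronic, in the gas phase; one set of geometries, optimised at B3LYP-D3(BJ)/def2-SVP, serves both levels; a reaction energy is the difference between the separate, relaxed molecules of the two sides. This step's reaction energy is -4.0 kcal/mol at B3LYP-D3(BJ)/def2-SVP and 0.5 kcal/mol at ωB97M-V/def2-TZVP; that is a shift of +4.5 kcal/mol; so the reaction energy changes sign with the level. Among the 149 steps counted for this class, shifts run from +2.4 kcal/mol to +5.3 kcal/mol in eight cases of ten, with a median of +3.6 kcal/mol; this step is among those counted and lies inside that span. With a further step of this class in hand, the reaction energy at ωB97M-V/def2-TZVP is estimated as the one at B3LYP-D3(BJ)/def2-SVP plus 3.6 kcal/mol, give or take 1.7 kcal/mol, as far as that span reaches from the median; the margin tells how well the one level can stand in for the other in this class, not how accurate either is. For this step the rule yields -4.0 kcal/mol plus 3.6 kcal/mol, that is -0.4 kcal/mol; at ωB97M-V/def2-TZVP the calculation gives 0.5 kcal/mol, a gap of 0.9 kcal/mol, inside the margin.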